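`CC(C)[C:7](C)=[C:5]=O.FC(F)C[CH:2]=[O:6]>>CC(C)[C@@:7]1(C)[C:5](=O)[O:6][C@H:2]1CC(F)F`

`CO[C:7](C)=[C:5]=O.FC(F)C[CH:2]=[O:6]>>CO[C@@:7]1(C)[C:5](=O)[O:6][C@H:2]1CC(F)F`

Taken from left to right as drawn, each of the two reactions is a [2+2] cycloaddition of a ketene with a carbonyl compound to a beta-lactone.

The single change between the two structures is the group on C7: an isopropyl group in the isopropyl member, a methoxy group in the methoxy member. The left-hand side of each reaction holds two molecules. One is the ketene, with C7 doubly bonded to C5, C5 doubly bonded to its oxygen, and a methyl group beside the varied group on C7. The other is the carbonyl compound, the same in both members: C2 is doubly bonded to O6 and bears a hydrogen and a two-carbon chain ending in a difluoromethyl group. The right-hand side holds one molecule, with a four-membered ring of C7, C5, O6 and C2. Two bonds are new there: C7-C2 and C5-O6 form. C7-C5 drops to a single bond, and so does C2-O6. The varied group sits directly on C7, an atom whose bonds change, on both sides of each reaction: attached through a carbon in the isopropyl member and through an oxygen in the methoxy member. In the ring, C7 stands between C5 and C2.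

The reaction energies compared are electronic ones, for the gas phase; reactants and products keep the structures optimised at B3LYP-D3(BJ)/def2-SVP, at whichever level their energy is computed; a difference of 1.0 kcal/mol or less is too close to call; above that, the lower reaction energy is the more negative or less positive one; for both members the reaction energy is taken between the separate, relaxed molecules of the two sides, right-hand side less left-hand side.

At B3LYP-D3(BJ)/def2-SVP the isopropyl member shows a reaction energy of -35.8 kcal/mol, the methoxy member one of -44.4 kcal/mol; the difference comes to 8.6 kcal/mol, and the lower value belongs to the methoxy member.

The reaction energies at B3LYP-D3(BJ)/def2-TZVP are -28.9 kcal/mol (the isopropyl member) and -37.6 kcal/mol (the methoxy member): the methoxy member is lower in reaction energy by 8.7 kcal/mol.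

Run the methoxy member's reaction forwards and the isopropyl member's backwards, on paper: the energy of that exchange is the methoxy member's reaction energy less the isopropyl member's.

As the level changes, the isopropyl member's reaction energy shifts by +6.9 kcal/mol, the methoxy member's by +6.8 kcal/mol; the difference between the two changes by 0.1 kcal/mol, from -8.6 kcal/mol to -8.7 kcal/mol.

For this class the count runs over 461 pairs, which draw on 357 reactions: by size, reaction energies shift by 6.2 kcal/mol in the median and differences change by 0.4 kcal/mol; eight in ten differences change by no more than 1.1 kcal/mol; ranking is possible at B3LYP-D3(BJ)/def2-SVP for 393 pairs: at B3LYP-D3(BJ)/def2-TZVP the ranking comes out the same in 382, opposite in none, too close to call in 11; the pairs counted for the class include this pair.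

If a further pair from the class is to be judged, the difference at B3LYP-D3(BJ)/def2-SVP serves as the estimate at B3LYP-D3(BJ)/def2-TZVP, to within 1.1 kcal/mol eight times out of ten; the ranking is kept in 382 of 393 ranked pairs; a difference changes by 0.4 kcal/mol in the median, a reaction energy on its own shifts by 6.2 kcal/mol: at least twice as much; agreement between the two settings is counted; the accuracy of either level is a separate matter.

Carried over unchanged, this pair's difference would be off by 0.1 kcal/mol, within the 1.1 kcal/mol allowed; the ranking is the same both times: the methoxy member lies lower at B3LYP-D3(BJ)/def2-SVP and at B3LYP-D3(BJ)/def2-TZVP.

How often such an estimate holds was counted on some computed cases of the class; for further cases it may hold less often.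

The reaction energies are better taken from ωB97M-V/def2-TZVP, which on the same geometries gives -36.6 kcal/mol for the isopropyl member and -45.5 kcal/mol for the methoxy member.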